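Notes to self, starting with the groups at the reacting atoms, read straight off the drawing: `C[Si](C)(C)C[CH2:6][CH2:4][Se@:9](C)=[O:7]>>C[Se:9][OH:7].C[Si](C)(C)C[CH:6]=[CH2:4]`. The step drawn here, read from left to right, is a selenoxide syn elimination. In the selenoxide, Se9 carries three groups: a methyl group, O7 through a drawn double bond, and the carbon chain through C4. Its configuration is drawn as defined. C4 is a methylene joined to Se9 and C6. C6 is a methylene as well, and H6 is one of its two hydrogens. Its other carbon neighbour is a further methylene, which bears the trimethylsilyl group, with the silicon bonded to neither reacting carbon. H6 passes from C6 to O7: H6-C6 breaks and H6-O7 forms. C4-Se9 breaks in the same step, Se9-O7 drops to a single bond, and C6-C4 rises to a double bond. One reactant gives two products. In the selenium product, O7 stands between Se9 and H6, and Se9 has its methyl group. The other product is allyltrimethylsilane, a terminal alkene with C4 as its methylene end and C6 as its inner carbon. Every structure stays as optimised in the gas phase; a solvent model changes the energy alone; the barriers told here are electronic energies, all at B3LYP-D3(BJ)/def2-SVP; a barrier is counted from the reactant at its lowest located minimum. For this step a barrier of 18.7 kcal/mol in the gas phase stands beside one of 20.0 kcal/mol in a conductor-like polarizable continuum model of toluene: a change of +1.3 kcal/mol. Taking the 134 counted steps of the class together, the median shift of the barrier is +1.1 kcal/mol; eight of ten lie between +0.4 kcal/mol and +1.5 kcal/mol; this step belongs to those counted and lies within that span. For a further step that belongs to this class, add 1.1 kcal/mol to the value in the gas phase, and the result estimates that step's barrier in the conductor-like model of toluene; the margin on that is 0.7 kcal/mol (so far does the span reach from its median); what the margin covers is the shift's spread among the counted steps, not a model's error; at 0.7 kcal/mol the margin is over half of the median's 1.1 kcal/mol: the rule says which way the barrier shifts rather than how far. Taking this step as the case, 18.7 kcal/mol plus 1.1 kcal/mol is 19.8 kcal/mol; the barrier computed in the conductor-like model of toluene is 20.0 kcal/mol, and that leaves 0.2 kcal/mol, inside the margin; had nothing been added, 1.3 kcal/mol would lie between the two. B3LYP-D3(BJ)/def2-SVP puts this step's gas-phase barrier too low: on the same geometries ωB97M-V/def2-TZVP gives 27.5 kcal/mol.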